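The forecaster thought first of charge on seeing the two structures. The step as drawn is `C[S:2]Cc1cccc(F)c1.COC(=O)[CH2:5][Cl:8]>>COC(=O)[CH2:5][S@+:2](C)Cc1cccc(F)c1.[Cl-:8]`. The step drawn here, read from left to right, is a bimolecular alkylation of a sulfide by an alkyl halide to a sulfonium salt. Partner A is `C[S:2]Cc1cccc(F)c1`, which bears S2, and partner B is `COC(=O)[CH2:5][Cl:8]`, which bears C5 and Cl8. Both partners are neutral as drawn. In partner A, S2 bears a methyl group and a benzyl group whose ring carries a fluorine atom, and that fluorine is bonded to neither S2 nor any atom next to it. In partner B, C5 is a methylene carbon joined to the ester group and to Cl8. On the right of the arrow, S2 has a formal positive charge and three carbon substituents, and Cl8 stands alone as a chloride anion. The S2-C5 bond forms and the C5-Cl8 bond breaks.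

The forecaster reasoned that a neutral sulfide of moderate nucleophilic power would have to displace chloride from a carbon next to an ester. The forecaster assumed that the polar medium would stabilise the transition state. The ester group next to C5 was thought to help, since its carbonyl would delocalise the orbital developing at C5. The fluorine on the ring was thought to dull the sulfur lone pair slightly. The forecaster concluded that the barrier should be typical of a sulfide alkylated by an activated chloride in a polar medium, with the cost of bringing two molecules together included. The forecaster expected S2-C5 and C5-Cl8 to be stretched well beyond their equilibrium values at the transition state. The forecaster reasoned that passing from neutral species to ions would leave the step close to balance in free energy, so the transition state should be central.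

Geometry is the place to begin. The path runs in one stage. The carbon-chlorine bond starts with C5-Cl8 at 1.82 Å at the reactant end of the path. The optimised structure has C5-Cl8 at 2.35 Å at the transition state, and the forecast of 2.35 Å for C5-Cl8 is exactly the calculated value and counts as a hit. For the new bond to sulfur, the far end of the path offers S2-C5 at 1.83 Å at the product end of the path. The saddle point itself has S2-C5 at 2.44 Å at the transition state, and the forecast of 2.45 Å for S2-C5 is 0.01 Å longer than the calculated value and counts as a hit.

Lengths alone leave open how much bonding remains at that point, and bond orders address this. Bond orders are Wiberg bond orders in the IAO basis and charges are IAO charges, at B3LYP-D3(BJ)/ma-def2-SVP (with p functions on hydrogen). The structure shows an S2-C5 bond order of 0.40 at the transition state and a C5-Cl8 bond order of 0.43. Measured against the end of the path, S2-C5 has covered 41% of the way to its product bond order, and C5-Cl8 has covered 56% of the way to its product bond order. The two forming and breaking bonds have made 49% of their change in bond order on average, and the blind forecast that the transition state would be central holds: the transition state is central.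

The charges on the three reacting atoms can be followed from the start of the path. S2 carries a charge of 0.05 e on S2 at the reactant end of the path and then a charge of 0.33 e on S2 at the transition state. C5 carries a charge of -0.25 e on C5 at the reactant end of the path and then a charge of -0.19 e on C5 at the transition state. Cl8 carries a charge of -0.13 e on Cl8 at the reactant end of the path and then a charge of -0.59 e on Cl8 at the transition state.

The orbitals of the separate partners are a further thing to look at. Partner A has the HOMO of partner A at -6.3 eV at B3LYP-D3(BJ)/ma-def2-SVP (with p functions on hydrogen) and the LUMO of partner A at -0.9 eV at B3LYP-D3(BJ)/ma-def2-SVP (with p functions on hydrogen). Partner B has the HOMO of partner B at -8.1 eV at B3LYP-D3(BJ)/ma-def2-SVP (with p functions on hydrogen) and the LUMO of partner B at -0.5 eV at B3LYP-D3(BJ)/ma-def2-SVP (with p functions on hydrogen). The gap from the HOMO of partner A to the LUMO of partner B at B3LYP-D3(BJ)/ma-def2-SVP (with p functions on hydrogen), 5.8 eV, is smaller than the gap from the HOMO of partner B to the LUMO of partner A at B3LYP-D3(BJ)/ma-def2-SVP (with p functions on hydrogen), 7.2 eV.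

Energies come last, beginning with their convention. The level is ωB97X-D/def2-TZVP//B3LYP-D3(BJ)/ma-def2-SVP (with p functions on hydrogen) in a conductor-like polarizable continuum model of acetonitrile and the energies are given in free energy (low modes after Grimme, 1 M), unless something else is named; a barrier is counted from the separated molecules; the geometries were optimised in that medium too. What each partner pays to reach its shape at the saddle point is the natural opening. The electronic distortion energy of partner A at B3LYP-D3(BJ)/ma-def2-SVP (with p functions on hydrogen) in a conductor-like polarizable continuum model of acetonitrile, 0.4 kcal/mol, is smaller than that of partner B, 27.2 kcal/mol. Set beside these stands an electronic interaction energy of -17.7 kcal/mol between the two distorted partners at the transition state at B3LYP-D3(BJ)/ma-def2-SVP (with p functions on hydrogen) in a conductor-like polarizable continuum model of acetonitrile. The climb comes out as a 9.8 kcal/mol barrier in electronic energy above the separated molecules at B3LYP-D3(BJ)/ma-def2-SVP (with p functions on hydrogen) in a conductor-like polarizable continuum model of acetonitrile. The figure that closes the account of this step is a 32.2 kcal/mol barrier in free energy (low modes after Grimme, 1 M) above the separated molecules at ωB97X-D/def2-TZVP//B3LYP-D3(BJ)/ma-def2-SVP (with p functions on hydrogen) in a conductor-like polarizable continuum model of acetonitrile. The blind forecast of 19.0 kcal/mol for the barrier in free energy (low modes after Grimme, 1 M) above the separated molecules at ωB97X-D/def2-TZVP//B3LYP-D3(BJ)/ma-def2-SVP (with p functions on hydrogen) in a conductor-like polarizable continuum model of acetonitrile lies 13.2 kcal/mol under the calculated value.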